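`C[O:9][N:6](C)[CH2:8][NH2:7]`
`C[N:6](CN)[O:9][CH3:4]`

Look at what sits around N6 in `C[O:9][N:6](C)[CH2:8][NH2:7]`. It carries a methyl group, the methoxy oxygen O9 and the methylene carbon C8, and C8 in turn carries the amino group with N7. O9 carries the methyl carbon C4. Every atom that could plausibly move is one or two bonds from N6, and that is where a synthetic chemist's eye goes. I will take two channels from this one reactant, and each gives a single product molecule.

Channel 2 is the swap drawn in `C[O:9][N:6](C)[CH2:8][NH2:7]>>C[O:9][CH2:8][N:6](C)[NH2:7]`. N6-N7 forms and C8-O9 forms, while C8-N7 breaks and N6-O9 breaks. The amino group and the methoxy oxygen trade places between N6 and C8, and the product is `COCN(C)N`.

Channel 1 moves the methyl carbon instead, as `C[N:6](CN)[O:9][CH3:4]>>C[N+:6](CN)([O-:9])[CH3:4]` has it. C4-N6 forms and C4-O9 breaks. The product `C[N+:6]([CH3:4])([O-:9])CN` carries a formal plus on N6 and a formal minus on O9.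

A blind forecaster expected channel 1 to sit high. The forecaster reasoned that a methyl group would have no lone pair to hold a bridging position between two atoms. It reasoned that the charge-separated product would be less stable than the reactant. The forecaster argued that both groups moving in channel 2 would carry lone pairs able to bind two centres at once. It thought that losing the weak nitrogen-oxygen bond and making a strong carbon-oxygen bond would give a product more stable than the reactant, and that this would pull that transition state down. The forecaster expected that channel 2 would have the lower barrier, and it guessed a figure for the gap.

The energies are the RGD1 data set's own, at B3LYP-D3/TZVP; the set assigned each saddle point to its reaction with a trained classifier and reports no path followed from any of them at a DFT level; bond orders and charges are ours, at B3LYP-D3(BJ)/def2-SVP on the data set's geometries. Unless something else is named, an energy here is an electronic energy at B3LYP-D3/TZVP in the gas phase, and a barrier is counted from the reactant as the data set optimised it on its own. The blind forecast that channel 2 would have the lower barrier does not hold: the barrier in electronic energy at B3LYP-D3/TZVP in the gas phase (above the reactant as the data set optimised it on its own) on channel 1, 69.6 kcal/mol, is lower than that on channel 2, 73.7 kcal/mol. Now the size of the gap: the blind forecast of 8.0 kcal/mol for the gap by which channel 2 would lie below the other, both barriers taken in electronic energy at B3LYP-D3/TZVP in the gas phase (above the reactant as the data set optimised it on its own), came out 12.1 kcal/mol too large. In the calculation, the barrier in electronic energy at B3LYP-D3/TZVP in the gas phase (above the reactant as the data set optimised it on its own) of channel 2 lies 4.1 kcal/mol above that of channel 1. No winner is named among these channels: the data set holds further channels from this reactant that are not told here.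

Next the two sides of each reaction: the reaction energy in electronic energy at B3LYP-D3/TZVP in the gas phase (between the molecules of the two sides, each as the data set optimised it on its own) on channel 1, 6.0 kcal/mol, is higher than that on channel 2, -10.8 kcal/mol.

What do the two transition states look like? In channel 2 the reacting atoms form a ring of four atoms, with 1.77 Å for N6-N7 and 2.06 Å for C8-O9 and 1.66 Å for C8-N7 and 2.23 Å for N6-O9 at the transition state of channel 2. One definition before going on: by bond order is meant the Wiberg bond order in the IAO basis, at B3LYP-D3(BJ)/def2-SVP on the data set's geometries. On that measure, the four forming and breaking bonds have made 51% of their change in bond order on average at the transition state of channel 2. Take N6-O9: N6-O9 is further along than C8-N7 at the transition state of channel 2, and N6-O9 is further along than N6-N7 at the transition state of channel 2. Between the two forming bonds, N6-N7 is further along than C8-O9 at the transition state of channel 2.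

Channel 1 has two bonds at C4 to look at, and the optimised structure has 1.80 Å for C4-N6 and 1.89 Å for C4-O9 at the transition state of channel 1. On bond order, the two forming and breaking bonds have made 57% of their change in bond order on average. The transition state is central in both channels. Now the two transition states side by side: the synchronicity at the transition state of channel 2, 0.73, is smaller than that at the transition state of channel 1, 0.94.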